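Notes to self on the fragmentation of `CC(C#N)[C:5](=O)[N:4]([CH3:7])O`. Bookkeeping of the bonds comes ahead of everything else. C5-H7 forms. C7-H7 breaks. N4-C5 breaks. C7-N4 rises to a double bond. With labels the whole step is `CC(C#N)[C:5](=O)[N:4](O)[CH3:7]>>CC(C#N)[CH:5]=O.O[N:4]=[CH2:7]`.

Reading the reactant as drawn: C5 is the carbonyl carbon, bonded to N4. N4 also carries a hydroxyl group and the methyl carbon C7, and H7 is one of the hydrogens on C7. On its other side C5 holds the carbon that bears a methyl group and the cyano group; that part of the molecule takes no share in the bond changes. So a hydrogen has to leave the methyl carbon and end up on the carbonyl carbon, while the amide bond between them opens. The products are the aldehyde `CC(C#N)C=O`, which keeps the cyano group, and `C=NO`, in which the nitrogen keeps its hydroxyl group.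

H7, C7, N4 and C5 are the atoms involved, and at the saddle point the reacting atoms form a ring of four atoms. The saddle point and the minima on both sides of it were optimised at B3LYP-D3(BJ)/def2-SVP in the gas phase. Every other level named below is a single point on those structures.

Questions to keep open while reading on. How high is the barrier for passing a hydrogen across such a ring? By how much does the number differ when the same structures are evaluated at another level? What does the dispersion term contribute?

Convention, so I do not mix things up afterwards: unless something else is named, an energy here is an electronic energy at B3LYP-D3(BJ)/def2-SVP in the gas phase, and a barrier is counted from the minimum at the reactant end of the path.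

Shifts come ahead of absolute values. Starting with the dispersion term, at B3LYP-D3(BJ)/def2-SVP, in electronic energy, the D3(BJ) dispersion term moves the barrier, counted from the minimum at the reactant end of the path, by 0.2 kcal/mol, which counts as about the same. Next level in my order: going from B3LYP-D3(BJ)/def2-SVP to M06-2X/def2-TZVP//B3LYP-D3(BJ)/def2-SVP, in electronic energy in the gas phase, lowers the barrier, counted from the minimum at the reactant end of the path, by 1.1 kcal/mol. And then the remaining one: going from B3LYP-D3(BJ)/def2-SVP to ωB97M-V/def2-TZVP//B3LYP-D3(BJ)/def2-SVP, in electronic energy in the gas phase, lowers the barrier, counted from the minimum at the reactant end of the path, by 1.7 kcal/mol.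

Now the barriers themselves, in the same order of levels. The geometry's own level yields an 87.9 kcal/mol barrier in electronic energy above the minimum at the reactant end of the path at B3LYP-D3(BJ)/def2-SVP in the gas phase. With the dispersion term left off, the calculation finds an 88.1 kcal/mol barrier in electronic energy above the minimum at the reactant end of the path at B3LYP/def2-SVP//B3LYP-D3(BJ)/def2-SVP in the gas phase. The next single point comes out as an 86.8 kcal/mol barrier in electronic energy above the minimum at the reactant end of the path at M06-2X/def2-TZVP//B3LYP-D3(BJ)/def2-SVP in the gas phase. For the remaining level the result is an 86.2 kcal/mol barrier in electronic energy above the minimum at the reactant end of the path at ωB97M-V/def2-TZVP//B3LYP-D3(BJ)/def2-SVP in the gas phase.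

Reaction energies get a paragraph of their own, same order again. How do the two fragments stand against the reactant? From the optimised minima one obtains a reaction energy of 23.8 kcal/mol in electronic energy between the minima at the two ends of the path at B3LYP-D3(BJ)/def2-SVP in the gas phase. Leaving off the dispersion term leads to a reaction energy of 22.5 kcal/mol in electronic energy between the minima at the two ends of the path at B3LYP/def2-SVP//B3LYP-D3(BJ)/def2-SVP in the gas phase. Then comes a reaction energy of 25.0 kcal/mol in electronic energy between the minima at the two ends of the path at M06-2X/def2-TZVP//B3LYP-D3(BJ)/def2-SVP in the gas phase. My final entry is a reaction energy of 23.7 kcal/mol in electronic energy between the minima at the two ends of the path at ωB97M-V/def2-TZVP//B3LYP-D3(BJ)/def2-SVP in the gas phase.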